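`C[C:1]#[N+:2][CH2-:4].C/[CH:6]=[CH:9]/CC#N>>C[C:1]1=[N:2][CH2:4][C@@H:6](C)[C@@H:9]1CC#N`

`C[C:1]#[N+:2][CH2-:4].C/[CH:6]=[CH:9]/OC(F)(F)F>>C[C:1]1=[N:2][CH2:4][C@H:6](C)[C@H:9]1OC(F)(F)F`

Read from left to right, both reactions drawn here are of one class: each is a 1,3-dipolar cycloaddition of a nitrile ylide to an alkene.

The single change between the two structures is the group on C9: a cyanomethyl group in the cyanomethyl member, a trifluoromethoxy group in the trifluoromethoxy member. In the cyanomethyl member, C9 is bonded to a methylene carbon that carries the cyano group; in the trifluoromethoxy member, C9 is bonded to an oxygen atom, and that oxygen to a carbon bearing three fluorine atoms. Everything else is shared. Both members use the same nitrile ylide: C1 carries a methyl group and is triply bonded to N2, which bears the formal positive charge, and N2 is joined to the methylene carbon C4, which bears the formal negative charge. Each alkene has a double bond between C6 and C9, and C6 carries a methyl group. Two bonds form in both reactions, C1-C9 and C4-C6, and none breaks; C6-C9 drops to a single bond. The varied group stands directly on a reacting atom: C9 receives the new bond to C1. Each product is a five-membered ring of C1, N2, C4, C6 and C9. Its carbon-nitrogen double bond lies at C1, which keeps its methyl group; C6 also keeps its methyl group, and C9 holds the varied group.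

The zero of both barriers is the separated molecules; the kind of energy and the medium stay the same throughout: electronic energy, in the gas phase; no lower barrier is named where the two lie within 1.0 kcal/mol; each structure is the one optimised at B3LYP-D3(BJ)/def2-SVP, whatever the level of its energy.

At B3LYP-D3(BJ)/def2-SVP the barrier is 3.0 kcal/mol for the cyanomethyl member and 4.5 kcal/mol for the trifluoromethoxy member; the cyanomethyl member's is the lower by 1.5 kcal/mol.

At ωB97M-V/def2-TZVP, the cyanomethyl member has a barrier of 5.9 kcal/mol and the trifluoromethoxy member one of 8.3 kcal/mol, a gap of 2.4 kcal/mol with the cyanomethyl member as the lower.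

Set against B3LYP-D3(BJ)/def2-SVP, ωB97M-V/def2-TZVP moves the cyanomethyl member's barrier by +2.9 kcal/mol and the trifluoromethoxy member's by +3.8 kcal/mol: the gap (the trifluoromethoxy member's barrier less the cyanomethyl member's) goes from +1.5 kcal/mol to +2.4 kcal/mol and so moves by 0.9 kcal/mol.

Taking the counted pairs of the class together, 128 pairs of 130 reactions, barriers move by 2.9 kcal/mol in the median, gaps by 0.2 kcal/mol, each taken without its sign; in eight of ten pairs the gap moves by 0.6 kcal/mol at most; 94 of the pairs have a gap that is called at B3LYP-D3(BJ)/def2-SVP: at ωB97M-V/def2-TZVP the order is kept in 93 of these, turned round in none and too close to call in 1; this pair is one of those counted.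

Where a further pair of the class comes in, the gap at ωB97M-V/def2-TZVP is estimated as the gap at B3LYP-D3(BJ)/def2-SVP, plus or minus 0.6 kcal/mol in eight cases of ten; a barrier by itself moves by 2.9 kcal/mol in the median, at least twice as far as a gap (0.2 kcal/mol); what is counted is what the change of level does to a pair's gap, not the error of either level.

This pair's own move of the gap, 0.9 kcal/mol, lies beyond the 0.6 kcal/mol that covers eight cases of ten; the cyanomethyl member has the lower barrier at B3LYP-D3(BJ)/def2-SVP and at ωB97M-V/def2-TZVP alike: the order holds.

How often such an estimate holds was counted on some computed cases of the class; for further cases it may hold less often.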